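Question: in this step, which groups stand at the reacting atoms, and which bonds change between which atoms? In the drawing `CN(C)C(=O)[C:9](C)([CH3:2])[Se@@:5](C)=[O:1]>>CN(C)C(=O)[C:9](C)=[CH2:2].C[Se:5][OH:1]`, C9 carries a dimethylamide group through its carbonyl carbon, the methyl group C2, a second methyl group and Se5, while Se5 carries a methyl group and O1. The step drawn here, read from left to right, is a selenoxide syn elimination. The reactant `CN(C)C(=O)[C:9](C)([CH3:2])[Se@@:5](C)=[O:1]` has a double bond drawn from Se5 to O1, with no formal charge on either atom, and Se5 is drawn as a stereocentre. H2 is one of the three hydrogens on C2. H2 passes from C2 to O1: H2-C2 breaks and H2-O1 forms. C9-Se5 breaks. C2-C9 rises to a double bond. One product, `[CH2:2]=[C:9](C)C(=O)N(C)C`, is an alkene with a methylene end at C2, and its C9 bears a methyl group and the dimethylamide group. The other product, `C[Se:5][OH:1]`, has Se5 joined to its methyl group and by a single bond to O1, and O1 carries the former H2. All barriers rest on electronic energies from B3LYP-D3(BJ)/def2-SVP; every barrier is taken from the reactant at its lowest located minimum; the geometries are those optimised in the gas phase, and a solvent model enters by single-point energies on them. For this step the calculation gives a barrier of 21.9 kcal/mol in a conductor-like polarizable continuum model of acetonitrile and of 21.1 kcal/mol in the SMD (solvation model based on density) continuum model of acetonitrile: a change of -0.8 kcal/mol. Across the 148 steps counted in this class, the median shift of the barrier is -0.4 kcal/mol; eight of ten lie between -0.7 kcal/mol and -0.1 kcal/mol; this step, itself counted, lies below that span. As for a further step of this class, take 0.4 kcal/mol off its barrier in the conductor-like model of acetonitrile to estimate the one in the SMD model of acetonitrile; the margin on that is 0.3 kcal/mol (so far does the span reach from its median); the margin takes up the spread of the shift: how near a continuum model comes to a real solvent is another matter; at 0.3 kcal/mol the margin is over half of the median's 0.4 kcal/mol: the rule says which way the barrier shifts rather than how far. On the present step 21.9 kcal/mol less 0.4 kcal/mol comes out at 21.5 kcal/mol; the barrier computed in the SMD model of acetonitrile is 21.1 kcal/mol, a distance of 0.4 kcal/mol, outside the margin; the barrier in the conductor-like model of acetonitrile, left as it is, lies 0.8 kcal/mol from the value computed in the SMD model of acetonitrile. On the same geometries the more reliable ωB97M-V/def2-TZVP puts this step's gas-phase barrier 7.4 kcal/mol higher than B3LYP-D3(BJ)/def2-SVP does.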